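In `CO[C:2]1=[CH:1][S:6][C@H:3]1C>>CO/[C:2]([CH:1]=[S:6])=[CH:3]\C` one bond has to break, S6-C3, and no new bond joins atoms that were apart. As drawn, from left to right, this step is a four-electron ring opening of a 2H-thiete. The reactant is a four-membered ring of C1, C2, C3 and S6, with a double bond between C1 and C2. C1 carries one hydrogen and is bonded to S6. C2 carries a methoxy group through its oxygen. C3 is a stereocentre carrying one hydrogen and a methyl group. In the open chain of the product, S6-C1 rises to a double bond, with S6 as the terminal atom, C2-C3 rises to a double bond, and C1-C2 drops to a single bond. C3 is no longer a stereocentre, and its methyl group stands on the same side of the C2-C3 double bond as the methoxy group on C2. On geometries from B3LYP-D3(BJ)/def2-SVP throughout: electronic energies in the gas phase, with barriers from the reactant at its lowest located minimum. 23.8 kcal/mol at B3LYP-D3(BJ)/def2-SVP, 30.4 kcal/mol at ωB97M-V/def2-TZVP: this step's barrier moves by +6.6 kcal/mol between the two. In its class 106 steps are computed alike, median move +6.3 kcal/mol; eight of ten of those steps lie between +5.5 kcal/mol and +7.8 kcal/mol: this step lies inside that span. Take the barrier at B3LYP-D3(BJ)/def2-SVP of a next step computed alike and add the median of its class; the barrier at ωB97M-V/def2-TZVP should lie within 1.5 kcal/mol of that: the sum lay that near in eight of ten or more of the steps counted. By themselves this step's two barriers differ by 6.6 kcal/mol; after the median is added the sum, 30.1 kcal/mol, stands 0.3 kcal/mol away, within the allowance. This step belongs to the 106 steps counted.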